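Let us start with the bonds. The two molecules on the board are `C[CH:1]=[N+:3]=[N-:7]` and `C[C:5]([N+](=O)[O-])=[CH2:6]`. In the first one C1 carries a methyl group and a hydrogen, N3 sits in the middle, and N7 is the terminal nitrogen. In the second one C5 carries the methyl group and the nitro group, and C6 is the methylene end. Every way of joining them ties both ends of the three-atom unit to both carbons of the alkene, and the reacting atoms form a ring of five atoms at each transition state.

The fork lies in which end meets which. On path 2 and on path 1 the new bonds are C1-C6 and N7-C5, and the nitro-bearing carbon ends up next to nitrogen. On path 3 and on path 4 the new bonds are C1-C5 and N7-C6, and the two substituted carbons become neighbours. Within each pair the bonds are the same, and the products differ in the relative configuration at C1 and C5: `C[C@H]1C[C@@](C)([N+](=O)[O-])N=N1` for path 2 against `C[C@H]1C[C@](C)([N+](=O)[O-])N=N1` for path 1, `C[C@@H]1N=NC[C@@]1(C)[N+](=O)[O-]` for path 3 against `C[C@H]1N=NC[C@@]1(C)[N+](=O)[O-]` for path 4.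

What do we want to know? How far has each new bond come at its transition state? How evenly do the two bonds of a path develop? How high is each barrier, and what goes along with it?

We take the bonds one path at a time; the bond orders are of Wiberg's kind, in the IAO basis, at B3LYP-D3(BJ)/def2-SVP. For path 2, C1-C6 has covered 38% of the way to its product bond order at the transition state of path 2, while N7-C5 has covered 19% of the way to its product bond order. As for the sequence, C1-C6 is further along than N7-C5 at the transition state of path 2. Turning to path 3, C1-C5 has covered 31% of the way to its product bond order at the transition state of path 3, and N7-C6 has covered 37% of the way to its product bond order. For path 1, C1-C6 has covered 37% of the way to its product bond order at the transition state of path 1, and N7-C5 has covered 19% of the way to its product bond order. There too, at the transition state of path 1, N7-C5 is less advanced than C1-C6. For path 4, C1-C5 has covered 31% of the way to its product bond order at the transition state of path 4, and N7-C6 has covered 37% of the way to its product bond order. On the position along the way, the transition state is early in all four paths.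

How evenly the pairs of bonds develop is a single number for each path. The calculation places them in rising order of the synchronicity at the transition state: path 2, 0.66, and path 1, 0.67, about the same; path 4, 0.90, and path 3, 0.91, about the same.

Now the energies, and one convention for them: barriers are counted from the separated molecules; unless something else is named they are given in electronic energy, in the gas phase, at ωB97M-V/def2-TZVP//B3LYP-D3(BJ)/def2-SVP. The four paths come out in rising order of the barrier in electronic energy above the separated molecules at ωB97M-V/def2-TZVP//B3LYP-D3(BJ)/def2-SVP in the gas phase: path 2, 5.8 kcal/mol, and path 1, 6.7 kcal/mol, about the same; path 4, 8.8 kcal/mol; path 3, 9.9 kcal/mol. Between the two orientations we compare path 2 with path 4: the barrier in electronic energy above the separated molecules at ωB97M-V/def2-TZVP//B3LYP-D3(BJ)/def2-SVP in the gas phase of path 2 lies 3.0 kcal/mol below that of path 4. Within the orientation that joins C1 to C6, the barrier in electronic energy above the separated molecules at ωB97M-V/def2-TZVP//B3LYP-D3(BJ)/def2-SVP in the gas phase of path 2 and that of path 1 lie 0.9 kcal/mol apart, which counts as about the same. For the verdict, path 2 and path 1 lie too close to name a winner.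

Does the mean share of bond formation at the transition state go along with the barrier here?

Among the four paths, in every pair that differs in both, the lower barrier in electronic energy above the separated molecules at ωB97M-V/def2-TZVP//B3LYP-D3(BJ)/def2-SVP in the gas phase goes with the smaller mean share of their change in bond order that the two forming bonds have made at the transition state; in one further pair the barrier differs though that share does not.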